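`C[C@@H:4](c1ccc([N+](=O)[O-])cc1)[CH2:2][O:1][CH:3]=[O:7]`

Notes on one swapped group. C4 carries H4, a methyl group and the varied group, and C4 is bonded to C2, the methylene carbon that holds O1 of the formate. Drawn as a reaction, the 4-nitrophenyl member runs `C[C@@H:4](c1ccc([N+](=O)[O-])cc1)[CH2:2][O:1][CH:3]=[O:7]>>C[C:4](c1ccc([N+](=O)[O-])cc1)=[CH2:2].[O:1]=[CH:3][OH:7]`. The ethoxy member starts from `CCO[C@H:4](C)[CH2:2][O:1][CH:3]=[O:7]` and runs the same way to `[CH2:2]=[C:4](C)OCC` and formic acid. H4-O7 forms, while H4-C4 and C2-O1 break. C4-C2 rises to a double bond, O1-C3 rises to a double bond and C3-O7 drops to a single bond. At the transition state the reacting atoms form a ring of six atoms. The changed group sits directly on C4, a reacting atom that loses H4.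

The forecaster reasoned that C4 would take on carbanion-like character as H4 left for O7. It reasoned that stabilising this centre would lower the barrier. The 4-nitrophenyl group was expected to stabilise it by withdrawing electrons and by conjugating with the forming C4-C2 double bond. The lone pairs of the ethoxy group were expected to repel the partly negative C4. The forecaster concluded that the 4-nitrophenyl member would have the lower barrier, and it guessed a size for the gap.

Unless the sentence names something else, read every energy as electronic energy at ωB97M-V/def2-TZVP on geometries from B3LYP-D3(BJ)/def2-SVP in the gas phase and every barrier as measured from the reactant at its lowest located minimum. The blind forecast that the 4-nitrophenyl member would have the lower barrier holds: the barrier in electronic energy above the reactant at its lowest located minimum at ωB97M-V/def2-TZVP//B3LYP-D3(BJ)/def2-SVP in the gas phase for the 4-nitrophenyl member, 51.0 kcal/mol, is lower than that for the ethoxy member, 59.4 kcal/mol. As for the margin, the blind forecast of 4.0 kcal/mol for the gap by which the 4-nitrophenyl member would lie below the other, both barriers taken in electronic energy above the reactant at its lowest located minimum at ωB97M-V/def2-TZVP//B3LYP-D3(BJ)/def2-SVP in the gas phase, came out 4.4 kcal/mol too small. Set side by side, the barrier in electronic energy above the reactant at its lowest located minimum at ωB97M-V/def2-TZVP//B3LYP-D3(BJ)/def2-SVP in the gas phase of the ethoxy member lies 8.4 kcal/mol above that of the 4-nitrophenyl member.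

Now the two transition states. The group sits on C4. The bond to ask about next is H4-C4. H4-C4 at the transition state of the 4-nitrophenyl member, 1.36 Å, is longer than that bond at the transition state of the ethoxy member, 1.26 Å. For the hydrogen's new partner O7, H4-O7 at the transition state of the 4-nitrophenyl member, 1.26 Å, is shorter than that bond at the transition state of the ethoxy member, 1.40 Å. For C2-O1, at the other end of the ring, C2-O1 at the transition state of the 4-nitrophenyl member, 1.90 Å, is shorter than that bond at the transition state of the ethoxy member, 2.04 Å.

Next, a scale for progress: by bond order is meant the Wiberg bond order in the IAO basis, at B3LYP-D3(BJ)/def2-SVP. On average the three forming and breaking bonds stand at 53% of their change in bond order at the transition state of the 4-nitrophenyl member, and on average the three forming and breaking bonds stand at 48% of their change in bond order at the transition state of the ethoxy member. Looking inside one member, at the transition state of the 4-nitrophenyl member, H4-O7 and C2-O1 are about equally far along. On how evenly the bonds change, the synchronicity at the transition state of the ethoxy member, 0.87, is smaller than that at the transition state of the 4-nitrophenyl member, 0.96. For the position along the path, the transition state is central in both members. The step ends with the separated alkene and formic acid, and the reaction energy in electronic energy between the separate, relaxed molecules of the two sides at ωB97M-V/def2-TZVP//B3LYP-D3(BJ)/def2-SVP in the gas phase for the 4-nitrophenyl member, 14.8 kcal/mol, is higher than that for the ethoxy member, 9.3 kcal/mol.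

Does the H4-C4 distance at the transition state go along with the barrier in this pair?

In this pair the lower barrier in electronic energy above the reactant at its lowest located minimum at ωB97M-V/def2-TZVP//B3LYP-D3(BJ)/def2-SVP in the gas phase goes with the longer H4-C4 distance at the transition state.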